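`FC(F)(F)[C:2]([CH:7]=[CH2:6])=[CH2:5].CO/[CH:4]=[CH:9]/C=O`

What does swapping the methyl group on C2 of the diene for a trifluoromethyl group do to this reaction?

The bonds to make are C6-C4 and C5-C9, and you can find them in the reaction as drawn for the trifluoromethyl member, `FC(F)(F)[C:2]([CH:7]=[CH2:6])=[CH2:5].CO/[CH:4]=[CH:9]/C=O>>CO[C@@H:4]1[CH2:6][CH:7]=[C:2](C(F)(F)F)[CH2:5][C@H:9]1C=O`, and for the methyl member, `C[C:2]([CH:7]=[CH2:6])=[CH2:5].CO/[CH:4]=[CH:9]/C=O>>CO[C@@H:4]1[CH2:6][CH:7]=[C:2](C)[CH2:5][C@H:9]1C=O`. Nothing has to break outright. C4-C9, C6-C7 and C2-C5 each drop to a single bond, and C7-C2 rises to a double bond. The atoms C4, C6, C7, C2, C5 and C9 then make up a ring of six.

The group that varies stands on C2. C2 takes on no new bond itself, and it is joined directly to C5, which does. What happens to the barrier? How far has each new bond come at the transition state, and what charge sits on the reacting carbons?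

Before any energy, one convention: unless something else is named, an energy here is an electronic energy at ωB97M-V/def2-TZVP on geometries from B3LYP-D3(BJ)/def2-SVP in the gas phase and a barrier is counted from the separated molecules. For this pair the calculation finds that from the methyl member to the trifluoromethyl member the barrier in electronic energy above the separated molecules at ωB97M-V/def2-TZVP//B3LYP-D3(BJ)/def2-SVP in the gas phase goes down by 3.4 kcal/mol, from 24.6 kcal/mol to 21.2 kcal/mol.

For the transition states, one more convention: bond orders are Wiberg bond orders in the IAO basis and charges are IAO charges, at B3LYP-D3(BJ)/def2-SVP. The group sits next to C5. The next bond to ask about is C5-C9. How far has it come in each member? The share of its change in bond order that C5-C9 has made at the transition state of the methyl member, 23%, is smaller than that at the transition state of the trifluoromethyl member, 33%. The other new bond is C6-C4, at the opposite end of the diene. For this bond, the share of its change in bond order that C6-C4 has made at the transition state of the methyl member, 56%, is larger than that at the transition state of the trifluoromethyl member, 39%. Inside the methyl structure alone, at the transition state of the methyl member, C5-C9 is less advanced than C6-C4. Along the path as a whole, the transition state is early in both members.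

Now the charges on the four carbons that take part in the new bonds, member beside member. On the pair joined by C5-C9, the charge on C5 at the transition state of the trifluoromethyl member, -0.23 e, is more positive than that at the transition state of the methyl member, -0.26 e, and the charge on C9 at the transition state of the trifluoromethyl member, -0.21 e, is more positive than that at the transition state of the methyl member, -0.24 e. On the pair joined by C6-C4, the charge on C6 at the transition state of the methyl member, -0.26 e, is more positive than that at the transition state of the trifluoromethyl member, -0.29 e, and the charge on C4 at the transition state of the methyl member, 0.10 e, and that at the transition state of the trifluoromethyl member, 0.11 e, are about the same.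

The step ends at the cyclic product, and there the reaction energy in electronic energy between the separate, relaxed molecules of the two sides at ωB97M-V/def2-TZVP//B3LYP-D3(BJ)/def2-SVP in the gas phase for the methyl member, -38.3 kcal/mol, is higher than that for the trifluoromethyl member, -41.5 kcal/mol. Now a second look at the two barriers: the barrier in electronic energy above the separated molecules at B3LYP-D3(BJ)/def2-SVP in the gas phase for the methyl member, 17.6 kcal/mol, is higher than that for the trifluoromethyl member, 14.1 kcal/mol.

Does the share of its change in bond order made by C6-C4 go along with the barrier here?

In this pair the lower barrier in electronic energy above the separated molecules at ωB97M-V/def2-TZVP//B3LYP-D3(BJ)/def2-SVP in the gas phase goes with the smaller share of its change in bond order that C6-C4 has made at the transition state.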